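The question is which bonds change, and between which labelled atoms, in the step `CCCC(C)(C)[C:7]#[CH:8].Cl[B:9](Cl)[Cl:2]>>CCCC(C)(C)/[C:7](=[CH:8]/[Cl:2])[B:9](Cl)Cl`, and what barrier the step carries. The alkyne `[CH:8]#[C:7]C(C)(C)CCC` has its triple bond between C7 and C8, at the end of the chain. C8 is the terminal carbon and carries one hydrogen. C7 carries a carbon that bears two methyl groups and a propyl chain, and that branched carbon stands directly next to the reacting atom. The partner `Cl[B:9](Cl)[Cl:2]` is boron trichloride: B9 carries three chlorine atoms, and Cl2 is the one that reacts. The step drawn here, read from left to right, is a haloboration of an alkyne, boron and the halogen adding to one side over four centres. The C7-B9 bond forms, which joins boron to the internal alkyne carbon. The C8-Cl2 bond forms at the terminal carbon. The B9-Cl2 bond breaks, and Cl2 passes from B9 to C8. C7-C8 is a triple bond in the alkyne and a double bond in the product `CCCC(C)(C)/[C:7](=[CH:8]/[Cl:2])[B:9](Cl)Cl`. On that double bond, as drawn, B9 and Cl2 stand on the same side. C7 there carries B9 and the branched carbon, and C8 carries Cl2 and its hydrogen. Every barrier here is an electronic energy at B3LYP-D3(BJ)/def2-SVP; every barrier is taken from the separated molecules; the structures are the gas-phase ones throughout, and a solvent model is laid on them in single-point calculations. This step's barrier stands at 12.9 kcal/mol in the gas phase and at 11.1 kcal/mol in a conductor-like polarizable continuum model of toluene; the shift with the change of medium is -1.8 kcal/mol. Looking at all 87 counted steps of this class, the median of the shifts is -1.9 kcal/mol, and -3.0 kcal/mol to -0.9 kcal/mol is the span of eight in ten; this step, itself counted, lies within that span. For a further step that belongs to this class, the barrier in the conductor-like model of toluene is estimated as the one in the gas phase less 1.9 kcal/mol, in most cases within 1.1 kcal/mol, the span's greatest distance from the median; the margin is as wide as the shift scatters in the class and says nothing of a model's accuracy; more than half of the median shift is margin here (1.1 kcal/mol of 1.9 kcal/mol): the direction carries to a further step, the size much less so. With this step's own numbers the rule reads 12.9 kcal/mol less 1.9 kcal/mol, or 11.0 kcal/mol; in the conductor-like model of toluene the calculation finds 11.1 kcal/mol, so that 0.1 kcal/mol lies between the two, inside the margin; without the 1.9 kcal/mol of the rule the gap is 1.8 kcal/mol.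

How often such an estimate holds was counted on some computed cases of the class; for further cases it may hold less often.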